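The reactant `NC(=O)[C:1]12N[N:9]1[C:8](N)=[CH:6]2` carries a primary carboxamide group on C1, a carbon with four single bonds to heavy atoms and with no hydrogen of its own. C1 is a bridgehead shared by two small rings. One is a three-membered ring made of C1, N9 and a nitrogen that bears a hydrogen. The other is a four-membered ring made of C1, C6, C8 and N9. An amino group sits on C8, which is drawn with a double bond to C6, and C6 carries the only ring hydrogen on carbon. N9 is bonded to three ring atoms: C1, C8 and the neighbouring nitrogen.

The product `NC(=O)[c:1]1[nH][n:9][c:8](N)[cH:6]1` is a single five-membered ring with the same substituents in place: the carboxamide on C1, the amino group on C8, the hydrogen on the nitrogen next to C1. Comparing the two drawings, one bond disappears. C1-N9 breaks. This bond is the edge common to both small rings of the reactant. What is left once it is gone is the five-membered ring of the product. No new bond is needed. The remaining changes are shifts of bond order within the ring: C1-C6 gains double-bond character, C8-C6 drops to a single bond in the localised drawing, and C8-N9 rises to a double bond. The whole step is `NC(=O)[C:1]12N[N:9]1[C:8](N)=[CH:6]2>>NC(=O)[c:1]1[nH][n:9][c:8](N)[cH:6]1`.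

The saddle point and the minima on both sides were optimised at B3LYP-D3(BJ)/def2-SVP, and every other level enters as a single point on those structures. How high is the barrier for opening the C1-N9 bond, and how far does the number depend on the level named with it? How does the energy of the five-membered ring compare with that of the bicyclic reactant? As a convention, what follows is electronic energy at B3LYP-D3(BJ)/def2-SVP in the gas phase wherever nothing else is named, with each barrier counted from the minimum at the reactant end of the path.

For the ring opening, the barrier in electronic energy above the minimum at the reactant end of the path in the gas phase, always with the saddle point and the minima on both sides as optimised at B3LYP-D3(BJ)/def2-SVP, comes to 19.6 kcal/mol at B3LYP-D3(BJ)/def2-SVP, 19.7 kcal/mol at B3LYP/def2-SVP, 24.8 kcal/mol at M06-2X/def2-TZVP and 22.7 kcal/mol at ωB97M-V/def2-TZVP.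

The reaction energies are taken in the same order of levels. The geometry's own level yields a reaction energy in electronic energy between the minima at the two ends of the path at B3LYP-D3(BJ)/def2-SVP in the gas phase that comes to -82.9 kcal/mol. With the dispersion term left out, the result is a reaction energy in electronic energy between the minima at the two ends of the path at B3LYP/def2-SVP//B3LYP-D3(BJ)/def2-SVP in the gas phase that comes to -82.6 kcal/mol. The third level has a reaction energy in electronic energy between the minima at the two ends of the path at M06-2X/def2-TZVP//B3LYP-D3(BJ)/def2-SVP in the gas phase that comes to -76.1 kcal/mol. The fourth has a reaction energy in electronic energy between the minima at the two ends of the path at ωB97M-V/def2-TZVP//B3LYP-D3(BJ)/def2-SVP in the gas phase that comes to -75.9 kcal/mol.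

The shifts of the barrier against the geometry's own level come next. As for dispersion, at B3LYP-D3(BJ)/def2-SVP, in electronic energy, the D3(BJ) dispersion term moves the barrier, counted from the minimum at the reactant end of the path, by 0.2 kcal/mol, which counts as about the same. Going from B3LYP-D3(BJ)/def2-SVP to M06-2X/def2-TZVP//B3LYP-D3(BJ)/def2-SVP, in electronic energy in the gas phase, raises the barrier, counted from the minimum at the reactant end of the path, by 5.3 kcal/mol. Going from B3LYP-D3(BJ)/def2-SVP to ωB97M-V/def2-TZVP//B3LYP-D3(BJ)/def2-SVP, in electronic energy in the gas phase, raises the barrier, counted from the minimum at the reactant end of the path, by 3.1 kcal/mol.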